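I start with the drawing: `CC[C:6](CC(F)(F)F)([CH2:1]C)[S@:3](C)=[O:2]>>CC/[C:6](CC(F)(F)F)=[CH:1]\C.C[S:3][OH:2]`. On the left, C6 carries S3, C1, an ethyl group and a methylene that bears the trifluoromethyl group. C6 has no hydrogen of its own. C1 is the next carbon along, the methylene of a second ethyl group, with a methyl group and H1 on it. S3 carries a methyl group and O2, drawn with a double bond. On the right, the sulfur has left the carbon skeleton and O2 holds the former H1.

I count the drawn changes. H1-O2 forms. H1-C1 breaks. C6-S3 breaks. C1-C6 rises to a double bond, and that gives `C/C=C(\CC)CC(F)(F)F`. S3-O2 drops to a single bond. The sulfur fragment leaves as `C[S:3][OH:2]`, with S3 bonded to its methyl group and to O2. So one bond forms and two break.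

The step drawn here, read from left to right, is a sulfoxide syn elimination.

Now I fix the ground. The saddle point and the minima on both sides were optimised at B3LYP-D3(BJ)/def2-SVP, in the gas phase. Every other level here is a single point on those structures. I have three questions. How high is the saddle point above the reactant? How far does that number differ from level to level? What do the two sides of the reaction come to at each level?

Energies are given in electronic energy at B3LYP-D3(BJ)/def2-SVP in the gas phase and a barrier is counted from the reactant at its lowest located minimum, unless something else is named.

I take the shifts before the barriers. I go by the names, one functional after another, then one basis set after another. Going from B3LYP-D3(BJ)/def2-SVP to B3LYP/def2-SVP//B3LYP-D3(BJ)/def2-SVP, in electronic energy in the gas phase, lowers the barrier, counted from the reactant at its lowest located minimum, by 1.6 kcal/mol. Next I change to the other functional and keep the basis set. Going from B3LYP-D3(BJ)/def2-SVP to ωB97X-D/def2-SVP//B3LYP-D3(BJ)/def2-SVP, in electronic energy in the gas phase, raises the barrier, counted from the reactant at its lowest located minimum, by 5.4 kcal/mol. Now I keep that functional and change the basis set. Going from B3LYP-D3(BJ)/def2-SVP to ωB97X-D/def2-TZVP//B3LYP-D3(BJ)/def2-SVP, in electronic energy in the gas phase, raises the barrier, counted from the reactant at its lowest located minimum, by 10.1 kcal/mol.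

Now the heights themselves. I write down the anchor: the saddle point carries a barrier of 21.0 kcal/mol above the reactant at its lowest located minimum, in electronic energy at B3LYP-D3(BJ)/def2-SVP in the gas phase. Then I go through the same three in turn. The calculation has a barrier of 19.4 kcal/mol above the reactant at its lowest located minimum, in electronic energy at B3LYP/def2-SVP//B3LYP-D3(BJ)/def2-SVP in the gas phase. Next stands a barrier of 26.4 kcal/mol above the reactant at its lowest located minimum, in electronic energy at ωB97X-D/def2-SVP//B3LYP-D3(BJ)/def2-SVP in the gas phase. Then comes a barrier of 31.1 kcal/mol above the reactant at its lowest located minimum, in electronic energy at ωB97X-D/def2-TZVP//B3LYP-D3(BJ)/def2-SVP in the gas phase.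

That leaves my third question, and I leave the saddle point behind for it. I put the two products, apart from each other, against the reactant. I begin again with the level of the optimisation, which has a reaction energy of 9.6 kcal/mol between the separate, relaxed molecules of the two sides, in electronic energy at B3LYP-D3(BJ)/def2-SVP in the gas phase. The same order of levels comes next. I write down a reaction energy of -1.5 kcal/mol between the separate, relaxed molecules of the two sides, in electronic energy at B3LYP/def2-SVP//B3LYP-D3(BJ)/def2-SVP in the gas phase. Then I note a reaction energy of 9.0 kcal/mol between the separate, relaxed molecules of the two sides, in electronic energy at ωB97X-D/def2-SVP//B3LYP-D3(BJ)/def2-SVP in the gas phase. I end with a reaction energy of 12.4 kcal/mol between the separate, relaxed molecules of the two sides, in electronic energy at ωB97X-D/def2-TZVP//B3LYP-D3(BJ)/def2-SVP in the gas phase.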